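In `CO[C:1](=[S:7])[O:4][c:8]1ccc(Oc2ccccc2)cc1>>CO[C:1]([S:7][c:8]1ccc(Oc2ccccc2)cc1)=[O:4]`, the bond C8-S7 has to be made and the bond C8-O4 has to be broken. As drawn, from left to right, this step is a 1,3 shift of an aryl group from oxygen to sulfur in O-aryl thiono compounds.

What is the molecule on the left? It is built around C1, a carbon with three partners: the oxygen of a methoxy group, S7 by a double bond, and O4 by a single bond. O4 links C1 to C8, and C8 belongs to a benzene ring. S7 has C1 as its one partner, and O4 has two, C1 and C8.

What is the molecule on the right? C1 has three partners here too: the methoxy oxygen, O4 by a double bond, and S7 by a single bond. S7 now links C1 to C8, and O4 has C1 as its one partner.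

What does that do to the bonds at C1? O4-C1 rises to a double bond. C1-S7 drops to a single bond.

What sits at C8, beyond the heteroatom it is bonded to? C8 has two ring neighbours, and each of them carries a hydrogen. The ring carbon para to C8 carries a phenoxy group. That group brings a second benzene ring, joined to the first through its oxygen.

Do the two sides differ in their atoms? Both molecules hold the same atoms in the same numbers, which makes them isomers, and neither carries a formal charge.

Both levels are run on one set of geometries, from B3LYP-D3(BJ)/def2-SVP; by reaction energy is meant the difference between the reactant and the product, each at its lowest located minimum; all energies are electronic energies in the gas phase. For this step the calculation gives a reaction energy of -13.7 kcal/mol at B3LYP-D3(BJ)/def2-SVP and of -16.7 kcal/mol at B3LYP-D3(BJ)/def2-TZVP, a shift of -3.0 kcal/mol. For this class (253 counted steps), the shift has its median at -2.4 kcal/mol; -2.9 kcal/mol to -2.2 kcal/mol holds eight of ten; this step, one of those counted, lies under that span. For a further step of this class, its reaction energy at B3LYP-D3(BJ)/def2-SVP less 2.4 kcal/mol stands for the one at B3LYP-D3(BJ)/def2-TZVP, usually to within 0.5 kcal/mol, as far as that span reaches from the median; the margin is on the shift between the two levels alone, not on how accurate either level is. Worked on this step, -13.7 kcal/mol less 2.4 kcal/mol makes -16.1 kcal/mol; the calculation at B3LYP-D3(BJ)/def2-TZVP has -16.7 kcal/mol, a gap of 0.6 kcal/mol, outside the margin; taken over unchanged, the value at B3LYP-D3(BJ)/def2-SVP would lie 3.0 kcal/mol from the one at B3LYP-D3(BJ)/def2-TZVP.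

How often such an estimate holds was counted on some computed cases of the class; for further cases it may hold less often.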